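`Clc1ccc([N:2]=[N+:9]=[N-:3])cc1.CO/[CH:4]=[CH:6]/C#N`

The ring in which the bonds change has five atoms at the saddle point of this step, N2, N9 and N3 of the azide with C4 and C6 of the alkene, in `Clc1ccc([N:2]=[N+:9]=[N-:3])cc1.CO/[CH:4]=[CH:6]/C#N>>CO[C@H:4]1[N:2](c2ccc(Cl)cc2)[N:9]=[N:3][C@@H:6]1C#N`. As drawn, from left to right, this step is a 1,3-dipolar cycloaddition of an azide to an alkene.

What can be read from the drawing before any energy enters? N2 carries the chlorinated aryl ring, C4 carries the methoxy group, and C6 carries the cyano group. Two bonds form, N2-C4 and N3-C6. C4-C6 and N2-N9 each drop to a single bond.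

A sceptic next asks what a barrier for this step is worth without its level. The saddle point and the minima on both sides were optimised at B3LYP-D3(BJ)/def2-SVP, and every other level here is a single point on those geometries. How far does the barrier shift from one level to another, and in which direction? Unless something else is named, barriers are counted from the separated molecules and given in electronic energy, in the gas phase, at B3LYP-D3(BJ)/def2-SVP.

The first test keeps the functional of the geometry's level and takes another basis set. In the calculation, going from B3LYP-D3(BJ)/def2-SVP to B3LYP-D3(BJ)/6-31G(d)//B3LYP-D3(BJ)/def2-SVP, in electronic energy in the gas phase, lowers the barrier, counted from the separated molecules, by 1.2 kcal/mol. What happens with a second functional, on two basis sets? Here going from B3LYP-D3(BJ)/def2-SVP to M06-2X/6-311+G(d,p)//B3LYP-D3(BJ)/def2-SVP, in electronic energy in the gas phase, raises the barrier, counted from the separated molecules, by 5.1 kcal/mol. The second basis set of that pair needs its own check, and going from B3LYP-D3(BJ)/def2-SVP to M06-2X/def2-TZVP//B3LYP-D3(BJ)/def2-SVP, in electronic energy in the gas phase, raises the barrier, counted from the separated molecules, by 8.8 kcal/mol. Two further levels remain to be tested. For the first of them, going from B3LYP-D3(BJ)/def2-SVP to PBE0-D3(BJ)/def2-TZVP//B3LYP-D3(BJ)/def2-SVP, in electronic energy in the gas phase, raises the barrier, counted from the separated molecules, by 3.5 kcal/mol. For the second, going from B3LYP-D3(BJ)/def2-SVP to ωB97M-V/def2-TZVP//B3LYP-D3(BJ)/def2-SVP, in electronic energy in the gas phase, raises the barrier, counted from the separated molecules, by 6.0 kcal/mol.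

A shift is only a difference, so what is the barrier itself at each level? Taken in the same order, keeping the structures of the saddle point and of the minima on both sides as B3LYP-D3(BJ)/def2-SVP gave them, the barrier in electronic energy above the separated molecules in the gas phase is 15.7 kcal/mol at B3LYP-D3(BJ)/def2-SVP, 14.5 kcal/mol at B3LYP-D3(BJ)/6-31G(d), 20.8 kcal/mol at M06-2X/6-311+G(d,p), 24.5 kcal/mol at M06-2X/def2-TZVP, 19.2 kcal/mol at PBE0-D3(BJ)/def2-TZVP and 21.7 kcal/mol at ωB97M-V/def2-TZVP.

One question remains, about the other end of the step: what energy separates the two sides at each of these levels? The calculation assigns the geometry's own level a -18.2 kcal/mol reaction energy in electronic energy between the separate, relaxed molecules of the two sides at B3LYP-D3(BJ)/def2-SVP in the gas phase. In the same order as before, the step then shows a -20.3 kcal/mol reaction energy in electronic energy between the separate, relaxed molecules of the two sides at B3LYP-D3(BJ)/6-31G(d)//B3LYP-D3(BJ)/def2-SVP in the gas phase. Next stands a -23.3 kcal/mol reaction energy in electronic energy between the separate, relaxed molecules of the two sides at M06-2X/6-311+G(d,p)//B3LYP-D3(BJ)/def2-SVP in the gas phase, and beside it a -19.1 kcal/mol reaction energy in electronic energy between the separate, relaxed molecules of the two sides at M06-2X/def2-TZVP//B3LYP-D3(BJ)/def2-SVP in the gas phase. The check ends with a -20.9 kcal/mol reaction energy in electronic energy between the separate, relaxed molecules of the two sides at PBE0-D3(BJ)/def2-TZVP//B3LYP-D3(BJ)/def2-SVP in the gas phase, and with a -23.2 kcal/mol reaction energy in electronic energy between the separate, relaxed molecules of the two sides at ωB97M-V/def2-TZVP//B3LYP-D3(BJ)/def2-SVP in the gas phase.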